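The question is how high the barrier of the step `[CH:5]#[N+:1][S-:7].CO[C:6]1=[CH:8]CCC1=O>>CO[C@:6]12C(=O)CC[C@H:8]1[S:7][N:1]=[CH:5]2` stands, and how far that number differs from one level of theory to another on a single set of optimised structures.

Two bonds have to be made, C5-C6 and S7-C8, and no bond is drawn as breaking outright. C5 is the carbon end of the three-atom chain C5, N1, S7; S7 is its sulfur end and bears the formal negative charge, while N1 bears the formal positive charge. C6 carries the methoxy group and stands next to the ketone carbon. C8 carries one hydrogen and is the other end of the ring double bond. C6-C8 drops to a single bond. C5-N1 is drawn as a triple bond on the left and as a double bond on the right. The product holds two five-membered rings that share C6-C8. The step drawn here, read from left to right, is a 1,3-dipolar cycloaddition of a nitrile sulfide to an alkene.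

How high is the saddle point of this step, what is its reaction energy, and how far do these numbers differ when the level changes? The saddle point and the minima on both sides were optimised at B3LYP-D3(BJ)/def2-SVP, the geometry's own level; each further level is a single point on those geometries. The level is B3LYP-D3(BJ)/def2-SVP in the gas phase and the energies are given in electronic energy, unless something else is named; a barrier is counted from the separated molecules. The calculation finds a barrier in electronic energy above the separated molecules at B3LYP-D3(BJ)/def2-SVP in the gas phase that comes to 6.5 kcal/mol. The step as drawn carries a reaction energy of -35.9 kcal/mol in electronic energy between the separate, relaxed molecules of the two sides at B3LYP-D3(BJ)/def2-SVP in the gas phase.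

What do the same structures give when the basis set stays and the functional changes? Here the step has a barrier in electronic energy above the separated molecules at B3LYP/def2-SVP//B3LYP-D3(BJ)/def2-SVP in the gas phase that comes to 15.5 kcal/mol. The two sides are linked by a reaction energy of -26.9 kcal/mol in electronic energy between the separate, relaxed molecules of the two sides at B3LYP/def2-SVP//B3LYP-D3(BJ)/def2-SVP in the gas phase. Set against B3LYP-D3(BJ)/def2-SVP, B3LYP/def2-SVP//B3LYP-D3(BJ)/def2-SVP raises the barrier, counted from the separated molecules, by 9.1 kcal/mol, both in electronic energy in the gas phase.

Now the basis set. A single point that keeps the functional of the geometry's own level and takes a different basis set yields a barrier in electronic energy above the separated molecules at B3LYP-D3(BJ)/6-31G(d)//B3LYP-D3(BJ)/def2-SVP in the gas phase that comes to 6.3 kcal/mol. For the two sides of the step it yields a reaction energy of -38.0 kcal/mol in electronic energy between the separate, relaxed molecules of the two sides at B3LYP-D3(BJ)/6-31G(d)//B3LYP-D3(BJ)/def2-SVP in the gas phase. Set against B3LYP-D3(BJ)/def2-SVP, B3LYP-D3(BJ)/6-31G(d)//B3LYP-D3(BJ)/def2-SVP moves the barrier, counted from the separated molecules, by 0.1 kcal/mol, which counts as about the same, both in electronic energy in the gas phase.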